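The question: what barrier and what lengths of the two changing bonds belong to the step `O(c1c2c(occ2)c([c:6](c1C(/C=C/c1ccccc1)=O)[O-:8])CC=C)C.c1c(F)ccc(c1)[CH2:7][Br:2]>>c1(c(C(/C=C/c2ccccc2)=O)[c:6](c(c2occc12)CC=C)[O:8][CH2:7]c1ccc(cc1)F)OC.[Br-:2]`?

What the forecaster could see were these structures and the bonds that change; what it could not see was any number of the calculation. In the substrate, O8 carries the negative charge and is bonded to C6. The ring atoms next to C6 bear the allyl group and the acyl group of the enone. In the fluorobenzyl bromide, C7 is a methylene carbon bonded to Br2 and to a ring with fluorine para to it. Between reactants and products, O8-C7 forms and C7-Br2 breaks. As drawn, the step is a halide displacement at carbon by an aryloxide.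

The forecaster reasoned that O8 would be a weak nucleophile. It expected the negative charge to be spread into the ring and into the enone carbonyl. It thought that this spreading should raise the barrier. The forecaster argued that the flanking allyl and acyl groups would add to that effect. It expected the benzylic carbon and the bromide leaving group to pull the other way. The forecaster assumed that the binding of the two partners before reaction would add to the climb. From this balance the forecaster inferred one figure for the barrier. It pictured an open transition state, with O8-C7 formed only in part and C7-Br2 stretched beyond its length in the reactant. It guessed one length for each of these two bonds.

Now to the computed answer. A neural network potential named OrbMol v2 supplied both geometries and energies. Numbers mean gas-phase electronic energy, counted from the complex of the two partners, except where stated.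

For this displacement, the calculation shows a barrier that comes to 16.1 kcal/mol. The blind forecast of 15.0 kcal/mol for the barrier was 1.1 kcal/mol too low. A single initial conformer lies behind the barrier.

The structure at the top of the climb comes next. GFN2-xTB gave the Wiberg bond orders and the charges. The computed structure has an O8-C7 bond order of 0.33 at the saddle point and a C7-Br2 bond order of 0.42, along with a C6-O8 bond order of 1.29. The geometry around C7 shows an angle O8-C7-Br2 of 164° at the transition state.

The two lengths remain. The forming bond comes up for comparison across the pictures: the product shows O8-C7 of length 1.46 Å at the product end of the path, next to an O8-C7 distance of 2.01 Å in the transition state. The guess of 2.00 Å for O8-C7 proved 0.01 Å too short.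

The breaking bond is read in the same manner, with C7-Br2 measuring 1.98 Å at the path's reactant end beside C7-Br2 of length 2.54 Å in the transition structure. The forecast of 2.37 Å for C7-Br2 ended up 0.17 Å too short. The potential was built to copy ωB97M-V with def2-TZVPD.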